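`[N-:9]=[N+:1]=[O:2].CCCC[C:4]#[CH:8]`

Reading the drawing: C4 of the alkyne carries a butyl chain, C8 carries a single hydrogen, and the two ends of nitrous oxide, N9 and O2, carry no group at all. The step as drawn: `[N-:9]=[N+:1]=[O:2].CCCC[C:4]#[CH:8]>>CCCC[c:4]1[n:9][n:1][o:2][cH:8]1`. As drawn, from left to right, this step is a 1,3-dipolar cycloaddition of nitrous oxide to an alkyne. Nitrous oxide is an open chain of three atoms, N9, N1 and O2, with the negative formal charge on N9 and the positive one on the central N1. The alkyne is a six-carbon chain with its triple bond, C8-C4, at the end. Two bonds form: O2-C8 joins the oxygen end to the hydrogen-bearing carbon, and N9-C4 joins the nitrogen end to the butyl-bearing carbon. O2-N1 drops to a single bond. C8-C4, triple in the alkyne, stands as a ring bond in the product. New in the product is a five-membered ring: C8 now bears O2 and its hydrogen, C4 bears N9 and the butyl chain.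

In this class two molecules meet at the saddle point; level, geometries and harmonic frequencies: B3LYP-D3(BJ)/def2-SVP, gas phase; both barriers count from the separated molecules. At absolute zero the vibrations still hold energy, the zero-point energy; its change up to the saddle point corrects the electronic barrier. This step has an electronic barrier of 23.4 kcal/mol; with zero-point energy it stands at 24.1 kcal/mol: a correction of +0.7 kcal/mol. With 119 of the class's steps counted the median correction is +0.6 kcal/mol; four in five range from +0.5 kcal/mol to +0.7 kcal/mol; the step told here lies at the upper end of that range. Adding 0.6 kcal/mol to the electronic barrier of each of these steps gave the one with zero-point energy to within 0.1 kcal/mol in at least four cases in five: the margin to keep. Checked on this step itself: 24.0 kcal/mol from the rule, 24.1 kcal/mol from the calculation, a distance of 0.1 kcal/mol, inside the margin.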